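A forecaster seeing only the structures would look first at the two ends of the linear dipole. The step as drawn is `C[C:1]#[N+:7][S-:4].CO[C:3]1=[CH:2]CCC1=O>>CO[C@@:3]12C(=O)CC[C@@H:2]1[S:4][N:7]=[C:1]2C`. As drawn, from left to right, this step is a 1,3-dipolar cycloaddition of a nitrile sulfide to an alkene. Partner A is `C[C:1]#[N+:7][S-:4]`, which bears C1, S4 and N7, and partner B is `CO[C:3]1=[CH:2]CCC1=O`, which bears C2 and C3. Two bonds form, C1-C3 and S4-C2, and a new ring closes through N7. The methoxy group stays on C3, which also stands next to the ring ketone.

The forecaster reasoned that S4 would be the soft, electron-rich end and C1 the electrophilic end. The forecaster reasoned that the methoxy group on C3 would push electron density onto the double bond. The ketone was thought to pull density from C2, and the forecaster inferred that both new contacts would pair donor with acceptor. The forecaster reasoned that a high-energy, short-lived dipole should react readily. Against that, C3 should pay for becoming a quaternary centre, and it would lose its enol-ether conjugation as it pyramidalized. The forecaster judged the barrier as a balance of these two effects. It reasoned that a sulfur-carbon bond would be long by nature even at good progress. C1-C3 was expected to stay stretched at the methoxy-bearing carbon. The forecaster argued that a strongly exothermic ring closure should give a transition state that looks like the reactants. It concluded that the transition state would be early.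

Energies are given in electronic energy at ωB97M-V/def2-TZVP//B3LYP-D3(BJ)/def2-SVP in the gas phase, unless something else is named, and a barrier is counted from the complex of the two partners. A first figure from the calculation is a barrier of 3.9 kcal/mol in electronic energy above the separated molecules at B3LYP-D3(BJ)/def2-SVP in the gas phase. Next comes a barrier of 20.1 kcal/mol in electronic energy above the complex of the two partners at ωB97M-V/def2-TZVP//B3LYP-D3(BJ)/def2-SVP in the gas phase. The blind forecast of 14.0 kcal/mol for the barrier in electronic energy above the complex of the two partners at ωB97M-V/def2-TZVP//B3LYP-D3(BJ)/def2-SVP in the gas phase lies 6.1 kcal/mol under the calculated value. The whole step carries a -30.3 kcal/mol reaction energy in electronic energy between the minima at the two ends of the path at ωB97M-V/def2-TZVP//B3LYP-D3(BJ)/def2-SVP in the gas phase. Along the path the bonds change in one stage.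

The saddle-point geometry has a price for each partner. The electronic distortion energy of partner B at B3LYP-D3(BJ)/def2-SVP in the gas phase, 10.0 kcal/mol, is smaller than that of partner A, 21.4 kcal/mol. Opposing that price stands an electronic interaction energy of -27.6 kcal/mol between the two distorted partners at the transition state at B3LYP-D3(BJ)/def2-SVP in the gas phase. Turning to the frontier orbitals, partner A brings the HOMO of partner A at -5.7 eV at B3LYP-D3(BJ)/def2-SVP and the LUMO of partner A at -0.2 eV at B3LYP-D3(BJ)/def2-SVP. Partner B brings the HOMO of partner B at -6.6 eV at B3LYP-D3(BJ)/def2-SVP and the LUMO of partner B at -1.2 eV at B3LYP-D3(BJ)/def2-SVP. The gap from the HOMO of partner B to the LUMO of partner A at B3LYP-D3(BJ)/def2-SVP, 6.4 eV, is larger than the gap from the HOMO of partner A to the LUMO of partner B at B3LYP-D3(BJ)/def2-SVP, 4.6 eV. By bond order is meant the Wiberg bond order in the IAO basis, by charge the IAO charge, at B3LYP-D3(BJ)/def2-SVP. At the saddle point, partner A has given up 0.07 e of charge at the transition state, and partner B has taken up 0.07 e of charge at the transition state. On S4 the calculation places a charge of -0.17 e on S4 at the reactant end of the path and a charge of 0.04 e on S4 at the transition state.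

The geometry of the saddle point comes next. The optimised structure has C1-C3 measuring 2.19 Å. The forecast of 2.45 Å for C1-C3 is 0.26 Å longer than the calculated value. For the sulfur contact the same structure has S4-C2 measuring 2.50 Å. The forecast of 2.35 Å for S4-C2 is 0.15 Å shorter than the calculated value and counts as a hit. The closed ring has C1-C3 measuring 1.54 Å at the product end of the path and S4-C2 measuring 1.85 Å.

How far have the bonds come at the saddle point? Of the forming bonds the calculation reports C1-C3 with a bond order of 0.30 at the transition state and S4-C2 with a bond order of 0.38. Alongside them come C1-N7 with a bond order of 2.16 and C3-C2 with a bond order of 1.38. C1-C3 has made 31% of its change in bond order, and S4-C2 has made 40% of its change in bond order. On average the two forming bonds stand at 36% of their change in bond order. The blind forecast that the transition state would be early holds: the saddle point is early.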